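`C/[N+:5]([O-:9])=[CH:7]/c1ccc(F)cc1.[CH2:1]=[CH2:8]>>C[N:5]1[O:9][CH2:8][CH2:1][C@H:7]1c1ccc(F)cc1`

`C/[CH:7]=[N+:5](/C)[O-:9].[CH2:1]=[CH2:8]>>C[C@H:7]1[N:5](C)[O:9][CH2:8][CH2:1]1`

The two reactions shown share their class: either one, taken from left to right as drawn, is a 1,3-dipolar cycloaddition of a nitrone to an alkene.

One group separates the two drawings, and it is the group on C7: the 4-fluorophenyl member carries a 4-fluorophenyl group there, the methyl member a methyl group. On the left-hand side of each reaction stand two molecules. One is the nitrone, with a methyl group and O9 on N5, a double bond from N5 to C7, and one hydrogen on C7; N5 bears a formal positive charge and O9 a formal negative one. The other is ethylene, with C1 and C8 joined by a double bond. On the right-hand side of each reaction stands one neutral molecule, a ring of five atoms: N5, O9, C8, C1 and C7 in that order. The right-hand side has two bonds that the left-hand side lacks, C7-C1 and O9-C8. C7-N5 drops to a single bond, and C1-C8 drops to a single bond. The formal charges are gone. The changed group sits directly on C7, an atom whose bonds change, on both sides of each reaction. On the left-hand side C7 is the carbon end of the double bond to N5; on the right-hand side it is the ring carbon between N5 and C1. In the 4-fluorophenyl member, the fluorine stands on the benzene ring carbon opposite the one bonded to C7.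

Lower means further towards the negative; at 1.0 kcal/mol or less apart, two reaction energies are too close to call; for both members the reaction energy is taken between the separate, relaxed molecules of the two sides, right-hand side less left-hand side; only the medium changes; the reaction energies stay electronic and at B3LYP-D3(BJ)/def2-SVP; the structures of reactants and products were optimised once, in the gas phase, and both media use them.

Taken in the gas phase, the reaction energy is -26.0 kcal/mol in the 4-fluorophenyl member's case and -30.0 kcal/mol in the methyl member's; the difference comes to 4.0 kcal/mol, and the lower value belongs to the methyl member.

In a conductor-like polarizable continuum model of toluene the 4-fluorophenyl member shows a reaction energy of -24.1 kcal/mol, the methyl member one of -27.7 kcal/mol: a difference of 3.6 kcal/mol, and the methyl member lies lower.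

On paper, the methyl member's reaction forwards and the 4-fluorophenyl member's backwards add up to an exchange, whose energy is the methyl member's reaction energy less the 4-fluorophenyl member's.

On going from the gas phase to the conductor-like model of toluene the reaction energy of the 4-fluorophenyl member shifts by +1.9 kcal/mol, the one of the methyl member by +2.3 kcal/mol: the difference goes from -4.0 kcal/mol to -3.6 kcal/mol, a change of 0.4 kcal/mol.

The count for this class covers 286 pairs built from 353 reactions: this change of medium shifts a reaction energy by 2.1 kcal/mol and the difference within a pair by 0.4 kcal/mol, median sizes; in eight pairs out of ten the difference changes by at most 0.7 kcal/mol; for the 195 pairs that can be ranked in the gas phase, the ranking in the conductor-like model of toluene is the same in 176, reversed in none and too close to call in 19; that count includes this pair.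

If the pair is a new one of this class, estimate the difference in the conductor-like model of toluene by the one in the gas phase; eight times out of ten the two lie within 0.7 kcal/mol; in 176 of the 195 ranked pairs the lower member stays the same; single reaction energies are shifted at least twice as much, 2.1 kcal/mol against 0.4 kcal/mol in the median; the counts compare one setting with the other and give no verdict on the continuum model.

For this pair the rule is off by 0.4 kcal/mol, a miss within the 0.7 kcal/mol that covers eight pairs in ten; in the gas phase as in the conductor-like model of toluene, the lower reaction energy belongs to the methyl member.

How often such an estimate holds was counted on some computed cases of the class; for further cases it may hold less often.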